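In `COC(=O)c1ccc([C:7]#[CH:4])cc1.C1CO[BH:8]O1>>COC(=O)c1ccc([C:7](=[CH2:4])[B:8]2OCCO2)cc1` the bonds to account for are C7-B8 and C4-H8, which form, and B8-H8, which breaks. Hydrogen H8 ends on C4, the terminal carbon of the triple bond, and boron B8 ends on C7, the carbon that carries the benzene ring with its ester group. The link C7-C4 is drawn triple on the left and double on the right. The borane's ring of five atoms, two of them oxygen, is carried through unchanged. The step drawn here, read from left to right, is a hydroboration of an alkyne by a free monomeric borane, boron and hydrogen adding to one side over four centres.

Two questions stand open. How high does the saddle point of this step lie above the starting molecules? And how far does that height move from one kind of energy to the next?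

A convention comes before any figure: what follows is electronic energy at ωB97M-V/def2-TZVP on geometries from B3LYP-D3(BJ)/def2-SVP in the gas phase, with each barrier counted from the separated molecules, wherever nothing else is named. On that footing the calculation arrives at a 34.1 kcal/mol barrier at ωB97M-V/def2-TZVP//B3LYP-D3(BJ)/def2-SVP in the gas phase, in electronic energy, above the separated molecules. Each kind of energy below keeps the same saddle point and the same separated molecules; what differs is the quantity counted.

The zero-point term is the next to enter, and with it the saddle point stands at a 34.1 kcal/mol barrier at ωB97M-V/def2-TZVP//B3LYP-D3(BJ)/def2-SVP in the gas phase, in electronic energy with zero-point energy, above the separated molecules. Going from electronic energy to electronic energy with zero-point energy at B3LYP-D3(BJ)/def2-SVP in the gas phase moves the barrier, counted from the separated molecules, by 0.0 kcal/mol: the two values count as about the same.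

The enthalpy of activation is the heat content of the saddle point minus that of the starting molecules, with vibrational and thermal terms included on both sides. The corresponding figure is a 33.6 kcal/mol barrier at ωB97M-V/def2-TZVP//B3LYP-D3(BJ)/def2-SVP in the gas phase, in enthalpy, above the separated molecules. Going from electronic energy to enthalpy at B3LYP-D3(BJ)/def2-SVP in the gas phase moves the barrier, counted from the separated molecules, by 0.5 kcal/mol: the two values count as about the same.

Free energy is the next kind, and the calculation places the saddle point at a 46.4 kcal/mol barrier at ωB97M-V/def2-TZVP//B3LYP-D3(BJ)/def2-SVP in the gas phase, in free energy (harmonic, 1 atm), above the separated molecules. Going from electronic energy to free energy (harmonic, 1 atm) at B3LYP-D3(BJ)/def2-SVP in the gas phase raises the barrier, counted from the separated molecules, by 12.3 kcal/mol.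

The treatment of the low modes is the next setting to change, and the step then shows a 47.2 kcal/mol barrier at ωB97M-V/def2-TZVP//B3LYP-D3(BJ)/def2-SVP in the gas phase, in free energy (low modes after Grimme, 1 atm), above the separated molecules. Going from electronic energy to free energy (low modes after Grimme, 1 atm) at B3LYP-D3(BJ)/def2-SVP in the gas phase raises the barrier, counted from the separated molecules, by 13.1 kcal/mol.

The standard state remains. Under the new standard state, the harmonic treatment yields a 44.5 kcal/mol barrier at ωB97M-V/def2-TZVP//B3LYP-D3(BJ)/def2-SVP in the gas phase, in free energy (harmonic, 1 M), above the separated molecules. Going from electronic energy to free energy (harmonic, 1 M) at B3LYP-D3(BJ)/def2-SVP in the gas phase raises the barrier, counted from the separated molecules, by 10.4 kcal/mol. The low-mode treatment yields a 45.3 kcal/mol barrier at ωB97M-V/def2-TZVP//B3LYP-D3(BJ)/def2-SVP in the gas phase, in free energy (low modes after Grimme, 1 M), above the separated molecules. Going from electronic energy to free energy (low modes after Grimme, 1 M) at B3LYP-D3(BJ)/def2-SVP in the gas phase raises the barrier, counted from the separated molecules, by 11.2 kcal/mol.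

There remains the product, in which C7 carries B8 and the benzene ring, and C4 carries two hydrogens. The step has a reaction energy of -42.8 kcal/mol at B3LYP-D3(BJ)/def2-SVP in the gas phase, in electronic energy, between the minima at the two ends of the path. The calculation gives a reaction energy of -42.4 kcal/mol at ωB97M-V/def2-TZVP//B3LYP-D3(BJ)/def2-SVP in the gas phase, in electronic energy, between the minima at the two ends of the path.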